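`COc1ccc([C:7]2=[C:8](C)[CH2:5][O:3][C:9](=O)[CH2:2]2)cc1`

Exam question: which molecules stand on the two sides of this step, and which bonds, between which labelled atoms, are gone or new on the product side?

In the reactant, a phenyl ring with a methoxy group para to its link sits on C7, a methyl group sits on C8, and the methylene carbons C2 and C5 stand next to these two carbons. The step as drawn is `COc1ccc([C:7]2=[C:8](C)[CH2:5][O:3][C:9](=O)[CH2:2]2)cc1>>COc1ccc([C:7]([C:8](C)=[CH2:5])=[CH2:2])cc1.O=[C:9]=[O:3]`. The step drawn here, read from left to right, is a retro-hetero-Diels-Alder loss of carbon dioxide from a 3,6-dihydro-2-pyranone to a diene.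

The reactant `COc1ccc([C:7]2=[C:8](C)[CH2:5][O:3][C:9](=O)[CH2:2]2)cc1` holds a ring of six atoms, which runs C7, C8, C5, O3, C9, C2 and back to C7. The ring's carbon-carbon double bond joins C7 and C8. C9 is a carbonyl carbon: it carries a doubly bound oxygen outside the ring and is bonded to the ring oxygen O3 and to C2. The product side has two separate molecules. One is the open-chain diene `[CH2:5]=[C:8](C)[C:7](=[CH2:2])c1ccc(OC)cc1`, a chain of four carbons, C2, C7, C8 and C5, with methylene ends at C2 and C5. The other is carbon dioxide, `O=[C:9]=[O:3]`, made of C9, O3 and the carbonyl oxygen.

Two bonds break: C2-C9 and C5-O3. No pair of atoms gains a bond that it lacked in the reactant. C7-C8 drops to a single bond. C2-C7 rises to a double bond. C8-C5 rises to a double bond. O3-C9 rises to a double bond in the carbon dioxide.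

All energies are electronic energies in the gas phase; the geometries come from B3LYP-D3(BJ)/def2-SVP and stay the same at both levels; a reaction energy is the difference between the separate, relaxed molecules of the two sides. This step's reaction energy is 4.7 kcal/mol at B3LYP-D3(BJ)/def2-SVP and -1.8 kcal/mol at B3LYP-D3(BJ)/def2-TZVP: the reaction energy shifts by -6.5 kcal/mol; the two levels give the reaction energy opposite signs. Within the class, over 492 counted steps, the median shift is -6.4 kcal/mol and eight of ten fall between -7.1 kcal/mol and -5.9 kcal/mol; this step, one of those counted, lies inside that span. For a further step in this class, the class's rule gives that step's reaction energy at B3LYP-D3(BJ)/def2-TZVP as the one at B3LYP-D3(BJ)/def2-SVP less 6.4 kcal/mol; 0.7 kcal/mol is the margin (how far that span reaches from its median); such a margin covers the move from one level to the other and says nothing of the error left at the second. Applied to this step, the rule turns 4.7 kcal/mol into -1.7 kcal/mol (less 6.4 kcal/mol); at B3LYP-D3(BJ)/def2-TZVP the calculation gives -1.8 kcal/mol; the difference, 0.1 kcal/mol, is inside the margin. On the same geometries ωB97M-V/def2-TZVP gives this step a reaction energy of +3.4 kcal/mol. Whether the step is uphill or downhill therefore depends on the level.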